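What happens in this step, `N(C(=O)CC(=O)N(c1[c:1]c(-c2nc(C)on2)c(NC(=O)c2[nH]c(Br)c(Br)c2)cc1)C[CH:7]=[CH2:9])N>>c1c(Br)c(Br)[nH]c1C(=O)Nc1c([c:1]2c(N(C[CH:7][CH2:9]2)C(=O)CC(NN)=O)cc1)-c1noc(C)n1`, and how high is its barrier?

Begin with the bonds. C9-C1 forms, and no bond is drawn as breaking. C9-C7 drops to a single bond. Now look at the groups around those atoms. C1 is the carbon of the benzene ring that carries the radical. Its two ring neighbours are the carbon bearing the methyl oxadiazole and the carbon bearing the amide nitrogen. That nitrogen also holds the allyl group, whose chain runs from a methylene through C7 to the terminal C9. In the product C9 is joined to C1, so a ring closes through C7, the methylene and the nitrogen, and the unpaired electron sits on C7.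

The drawing shows a six-membered ring closure by an aryl radical onto an allyl group.

How far apart are C9 and C1 at the saddle, and how long is C9-C7 there? The saddle point shows C9-C1 of length 2.34 Å at the transition state and C9-C7 at 1.34 Å at the saddle point. For comparison, the double bond appears as C9-C7 at 1.32 Å at the path's reactant end. The opposite side of the step shows a C9-C1 distance of 1.51 Å at the product end of the path and C9-C7 at 1.49 Å at the end of the path.

Now we can turn to the energies. Note that energies are gas-phase electronic energy, counted from the reactant-side minimum. The origin of structures and energies is OrbMol v2, which is a neural network potential. How high is the step? The computation yields a barrier that comes to 2.8 kcal/mol. And where does the step finish? It comes out with a reaction energy of -37.7 kcal/mol between the two end minima. One starting conformer lies behind the barrier. The potential was fitted to ωB97M-V in def2-TZVPD.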